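How high is the barrier of the step `C[S:3]C.C[CH2:7][Cl:6]>>C[S+:3](C)[CH2:7]C.[Cl-:6]`, how long are S3-C7 and C7-Cl6 at its transition state, and what does that transition state look like?

The forecaster could see the structures, the bonds that change, the level and the medium; it could see no number of the calculation. As drawn, from left to right, this step is a bimolecular alkylation of a sulfide by an alkyl halide to a sulfonium salt. Partner A is `C[S:3]C`, which bears S3, and partner B is `C[CH2:7][Cl:6]`, which bears Cl6 and C7. In the drawn structures S3 carries two methyl groups. C7 is a methylene carbon bonded to a methyl group, to two hydrogens and to Cl6. S3-C7 forms in this step and C7-Cl6 breaks. On the product side S3 is bonded to three carbons and bears a formal positive charge, and Cl6 stands alone as a chloride ion.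

The forecaster pictured the lone pair of S3 attacking C7 from the side opposite Cl6. It pictured C7 passing through a trigonal bipyramidal shape. The forecaster judged sulfur to be a soft, polarizable nucleophile of moderate strength. The forecaster thought the two methyl groups on S3 would make the attack slightly harder. It argued that a primary carbon would leave the backside open. The methyl group on C7 should raise the barrier slightly. Chloride was thought to be a serviceable leaving group. The forecaster inferred one figure for the barrier from these points.

The forecaster expected both partial bonds to be elongated at the transition state. It expected C7-Cl6 to be stretched beyond its normal length, and it expected S3-C7 to be still long compared with its final length. The forecaster reasoned that these stretches would be nearly symmetric, and it concluded that the transition state would be central.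

Now the calculation, beginning with the path and its two bonds. The path has a single stage. The breaking bond runs from C7-Cl6 at 1.84 Å at the reactant end of the path to C7-Cl6 at 2.41 Å at the transition state. The forecast of 2.40 Å for C7-Cl6 was 0.01 Å too short, which counts as a hit. The forming bond comes next. In the product the calculation has S3-C7 at 1.83 Å at the product end of the path, and at the saddle point it has S3-C7 at 2.52 Å at the transition state. As for this bond, the forecast of 2.30 Å for S3-C7 was 0.22 Å too short.

The next question is the look of the transition state. By bond order is meant the Wiberg bond order in the IAO basis, by charge the IAO charge, at B3LYP-D3(BJ)/ma-def2-SVP (with p functions on hydrogen). At the saddle point the calculation has S3-C7 with a bond order of 0.37 at the transition state and C7-Cl6 with a bond order of 0.42. On the scale from reactant to product, S3-C7 stands at 39% of its change in bond order, and C7-Cl6 stands at 57% of its change in bond order. The two forming and breaking bonds have made 48% of their change in bond order on average. The blind forecast that the transition state would be central holds: this is a central transition state.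

Charge is the next thing to read. The path takes Cl6 from a charge of -0.20 e on Cl6 at the reactant end of the path to a charge of -0.67 e on Cl6 at the transition state. It takes S3 from a charge of 0.04 e on S3 at the reactant end of the path to a charge of 0.26 e on S3 at the transition state. Across the two molecules, partner A has given up 0.29 e of charge at the transition state, and partner B has taken up 0.29 e of charge at the transition state.

Energies come in at this point: the level is ωB97M-V/def2-TZVP//B3LYP-D3(BJ)/ma-def2-SVP (with p functions on hydrogen) in a conductor-like polarizable continuum model of acetonitrile and the energies are given in electronic energy with zero-point energy, unless something else is named; a barrier is counted from the separated molecules; the geometries were optimised in that medium too. The first question is what it costs to bring each partner into shape. The electronic distortion energy of partner A at B3LYP-D3(BJ)/ma-def2-SVP (with p functions on hydrogen) in a conductor-like polarizable continuum model of acetonitrile, 0.1 kcal/mol, is smaller than that of partner B, 23.9 kcal/mol. Against that stands an electronic interaction energy of -10.2 kcal/mol between the two distorted partners at the transition state at B3LYP-D3(BJ)/ma-def2-SVP (with p functions on hydrogen) in a conductor-like polarizable continuum model of acetonitrile. The medium comes next. Going from the gas phase to a conductor-like polarizable continuum model of acetonitrile at B3LYP-D3(BJ)/ma-def2-SVP (with p functions on hydrogen), both on the geometries optimised in a conductor-like polarizable continuum model of acetonitrile, in electronic energy, lowers the barrier, counted from the separated molecules, by 10.9 kcal/mol. Between the two sides of the step, the calculation finds a -0.6 kcal/mol reaction energy in electronic energy with zero-point energy between the separate, relaxed molecules of the two sides at ωB97M-V/def2-TZVP//B3LYP-D3(BJ)/ma-def2-SVP (with p functions on hydrogen) in a conductor-like polarizable continuum model of acetonitrile.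

Last comes the height of the climb. With the saddle point and the minima on both sides kept as optimised at B3LYP-D3(BJ)/ma-def2-SVP (with p functions on hydrogen), the barrier in electronic energy with zero-point energy above the separated molecules in a conductor-like polarizable continuum model of acetonitrile comes to 13.7 kcal/mol at B3LYP-D3(BJ)/ma-def2-SVP (with p functions on hydrogen), 22.5 kcal/mol at M06-2X/def2-TZVP, 19.2 kcal/mol at PBE0-D3(BJ)/def2-TZVP, 22.4 kcal/mol at ωB97X-D/def2-TZVP and 22.0 kcal/mol at ωB97M-V/def2-TZVP. The blind forecast of 24.0 kcal/mol for the barrier in electronic energy with zero-point energy above the separated molecules at ωB97M-V/def2-TZVP//B3LYP-D3(BJ)/ma-def2-SVP (with p functions on hydrogen) in a conductor-like polarizable continuum model of acetonitrile was 2.0 kcal/mol too high, which counts as a hit.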